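`C[CH:1]=O.C/[N:4]=[CH:6]/C`

The carbonyl carbon C1 of the aldehyde `C[CH:1]=O`, acetaldehyde, carries a methyl group, the carbonyl oxygen and the hydrogen H1. In the imine `C/[CH:6]=[N:4]/C`, C6 carries a methyl group and a hydrogen, N4 carries a methyl group, and a double bond joins C6 and N4. The step as drawn is `C[CH:1]=O.C/[N:4]=[CH:6]/C>>C[NH:4][C@H:6](C)[C:1](C)=O`.

The bonds that change in this step: a carbon-carbon bond forms, a hydrogen-nitrogen bond forms, a carbon-hydrogen bond breaks and a carbon-nitrogen double bond becomes a single bond; the members of its class, steps that start from two molecules, drawn from a public data set and recomputed here, share this pattern. Membership goes by the changing bonds and by which of them share an atom, not by what else the molecules bear; the largest member has 10 non-hydrogen atoms.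

Which atom goes where? H1 passes from C1 to N4: the C1-H1 bond breaks and the N4-H1 bond forms. The carbonyl carbon C1 is joined to the imine carbon as the new C6-C1 bond forms, and C6-N4 drops to a single bond.

What do the reacting atoms make at the saddle point? There they form a ring of four atoms, running C1, C6, N4, H1 and back to C1.

What is new in the product? In `C[NH:4][C@H:6](C)[C:1](C)=O`, C6 bears N4, C1, a methyl group and a hydrogen. N4 is now the nitrogen of a secondary amine, bearing the former H1, a methyl group and C6. C1 is a ketone carbon bonded to C6.

Geometries from B3LYP-D3(BJ)/def2-SVP; on them electronic energies in the gas phase, barriers from the separated molecules.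

+6.0 kcal/mol: by so much this step's barrier moves from B3LYP-D3(BJ)/def2-SVP, 67.1 kcal/mol, to ωB97M-V/def2-TZVP, 73.1 kcal/mol. Its class, 76 steps computed alike, has a median of +3.7 kcal/mol for that change, with eight of ten from +1.5 kcal/mol to +6.8 kcal/mol: this step lies inside that span. The barrier at ωB97M-V/def2-TZVP of a next step computed alike is estimated by its barrier at B3LYP-D3(BJ)/def2-SVP with the class's median added, give or take 3.1 kcal/mol: of the steps counted, eight of ten or more bear that out. With nothing added this step's barriers at B3LYP-D3(BJ)/def2-SVP and at ωB97M-V/def2-TZVP lie 6.0 kcal/mol apart; adding the median gives 70.8 kcal/mol and leaves 2.3 kcal/mol: within the allowance. This step is one of the 76 steps counted.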